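Start with what is drawn. Each reaction joins a ketene to the aldehyde `CC=O`, and the ketene is either `O=C=CF`, the fluoro member, or `O=C=CCl`, the chloro member. The products are the four-membered lactones `C[C@@H]1OC(=O)[C@@H]1F` and `C[C@H]1OC(=O)[C@H]1Cl`. Nothing else differs: one halogen on one carbon. In the labelled reaction `O=[C:3]=[CH:8]F.C[CH:6]=[O:9]>>C[C@H:6]1[C@@H:8](F)[C:3](=O)[O:9]1`, the aldehyde's carbon is C6 and its oxygen is O9, the ketene's central carbon is C3, and the halogen-bearing end is C8. C8-C6 forms and C3-O9 forms, so the ring closes through two new bonds. C8-C3 drops to a single bond and C6-O9 drops to a single bond. The halogen sits directly on an atom that takes on a new bond, and that atom is joined to C3, which takes on the other.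

From these structures the forecaster reasoned that O9 would reach C3 ahead of the C8-C6 bond. It pictured negative charge drifting onto C8 during that attack. The barrier should then depend on how well the halogen tolerates that charge. Fluorine was thought to repel it with its tight lone pairs and to donate into the ketene. Chlorine should spread the charge over its larger shell, and it should accept density into the empty orbitals of its bond to carbon. Fluorine's stronger inductive pull on C3 would help, but the forecaster judged that chlorine's effect on C8 would count for more. The forecaster concluded that the chloro member would have the lower barrier, and it guessed the size of the gap.

Barriers are counted from the separated molecules; unless something else is named they are given in electronic energy, in the gas phase, at ωB97M-V/def2-TZVP//B3LYP-D3(BJ)/def2-SVP. The blind forecast that the chloro member would have the lower barrier does not hold: the barrier in electronic energy above the separated molecules at ωB97M-V/def2-TZVP//B3LYP-D3(BJ)/def2-SVP in the gas phase for the chloro member, 18.3 kcal/mol, is higher than that for the fluoro member, 12.8 kcal/mol. On the size of the gap, the blind forecast of 1.5 kcal/mol for the gap by which the chloro member would lie below the other, both barriers taken in electronic energy above the separated molecules at ωB97M-V/def2-TZVP//B3LYP-D3(BJ)/def2-SVP in the gas phase, came out 7.0 kcal/mol too large. In the calculation, the barrier in electronic energy above the separated molecules at ωB97M-V/def2-TZVP//B3LYP-D3(BJ)/def2-SVP in the gas phase of the chloro member lies 5.5 kcal/mol above that of the fluoro member. For comparison, the barrier in electronic energy above the separated molecules at B3LYP-D3(BJ)/def2-SVP in the gas phase for the fluoro member, 9.1 kcal/mol, is lower than that for the chloro member, 14.2 kcal/mol.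

Now the transition states, one bond at a time. The charges are IAO charges and the bond orders are of Wiberg's kind, in the IAO basis, at B3LYP-D3(BJ)/def2-SVP. Begin with C8-C6, the new bond on the halogen's own carbon. The two members are about the same in the C8-C6 distance, the charge on C6 and the charge on O9, all at the transition state. Then comes C3-O9, the other new bond. C3-O9 at the transition state of the fluoro member, 1.84 Å, is longer than that bond at the transition state of the chloro member, 1.78 Å. On C8 itself, the charge on C8 at the transition state of the chloro member, -0.33 e, is more negative than that at the transition state of the fluoro member, -0.03 e. Its neighbour C3 carries 0.42 e on C3 at the transition state of the fluoro member and 0.44 e on C3 at the transition state of the chloro member. On the place of the saddle point along the path, the transition state is early in both members. At the lactone end of the step, the reaction energy in electronic energy between the separate, relaxed molecules of the two sides at ωB97M-V/def2-TZVP//B3LYP-D3(BJ)/def2-SVP in the gas phase for the fluoro member, -45.3 kcal/mol, is lower than that for the chloro member, -38.1 kcal/mol.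

Does the C3-O9 distance at the transition state go along with the barrier in this pair?

In this pair the lower barrier in electronic energy above the separated molecules at ωB97M-V/def2-TZVP//B3LYP-D3(BJ)/def2-SVP in the gas phase goes with the longer C3-O9 distance at the transition state.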